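The forecaster thought first of the three-membered ring that holds a double bond. As drawn, from left to right, this step is a 1,3-dipolar cycloaddition of a nitrile oxide to an alkene. Partner A is `[O-:6][N+:5]#[C:2]C1CC1`, which bears C2, N5 and O6, and partner B is `C[C:7]1=[CH:8]C1`, which bears C7 and C8. What can be read off before any calculation? Two new bonds must form, C2-C7 and O6-C8, and these close a ring of five atoms that shares C7 and C8 with the three-membered ring. C2-N5 drops from triple to double, and the C7-C8 double bond drops to a single bond. C7 carries the methyl group and C8 a hydrogen.

That much is plain from the drawing; the height of the climb is a separate matter. The forecaster reasoned that losing this double bond should make the step strongly exothermic. It expected a barrier below that of an ordinary alkene. And where should the two new bonds stand at the top of the climb? The forecaster mistook the carbon end of the dipole for the more nucleophilic end, which in a nitrile oxide is the oxygen, and so argued that C2-C7 should be the shorter forming bond, and O6-C8 should be the longer one. How far along the path should that point lie? The forecaster concluded that so exothermic a step should have an early transition state, with both forming bonds still long.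

Each of these claims needs its own test, and the geometry is the easiest place to begin. Does the path pause anywhere on the way? The path has a single stage. That leaves one saddle point to inspect. The optimised structure has a C2-C7 distance of 2.30 Å at the transition state, and the forecast of 2.15 Å for C2-C7 came out 0.15 Å too short, which counts as a hit. At the oxygen end it has an O6-C8 distance of 2.37 Å. The forecast of 2.35 Å for O6-C8 came out 0.02 Å too short, which counts as a hit. What scale should these distances be read against? The product end of the path supplies it, with a C2-C7 distance of 1.49 Å at the product end of the path and an O6-C8 distance of 1.41 Å.

A distance alone leaves open how much bond exists across it, so a second measure is needed. Charges are IAO charges and bond orders are Wiberg bond orders in the IAO basis, at B3LYP-D3(BJ)/def2-SVP. The bond order of C2-C7 at the transition state, 0.23, and that of O6-C8, 0.19, are about the same. The three bonds already present among the reacting atoms carry a C7-C8 bond order of 1.65 at the transition state, a C2-N5 bond order of 2.13 and an O6-N5 bond order of 1.41. How far does that put each new bond along its way? C2-C7 stands at 22% of its change in bond order, and O6-C8 stands at 19% of its change in bond order. The two forming bonds have made 21% of their change in bond order on average, and the same structure has a synchronicity of 0.91 at the transition state. On the position of this saddle point along the path, the blind forecast that the transition state would be early holds: this is an early transition state.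

Does electron density pass from one partner to the other on the way up? The frontier orbitals come in here: The gap from the HOMO of partner A to the LUMO of partner B at B3LYP-D3(BJ)/def2-SVP, 7.0 eV, and the gap from the HOMO of partner B to the LUMO of partner A at B3LYP-D3(BJ)/def2-SVP, 7.0 eV, are about the same. The calculation assigns a net charge of 0.01 e on partner A at the transition state and a net charge of -0.01 e on partner B at the transition state. A sceptic would also check single atoms, each beside its own starting value. O6 starts with a charge of -0.38 e on O6 at the reactant end of the path and arrives at a charge of -0.32 e on O6 at the transition state. C8 starts with a charge of -0.17 e on C8 at the reactant end of the path and arrives at a charge of -0.13 e on C8 at the transition state.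

Energy is the last thing to settle, and its terms have to be fixed before any figure means anything. The level is ωB97M-V/def2-TZVP//B3LYP-D3(BJ)/def2-SVP in the gas phase and the energies are given in electronic energy, unless something else is named; a barrier is counted from the complex of the two partners. How much does the whole step release? The two ends of the path lie apart by a reaction energy of -68.6 kcal/mol in electronic energy between the minima at the two ends of the path at ωB97M-V/def2-TZVP//B3LYP-D3(BJ)/def2-SVP in the gas phase. What does it cost to bend the partners into the shape of the saddle point? The electronic distortion energy of partner A at B3LYP-D3(BJ)/def2-SVP in the gas phase, 14.0 kcal/mol, is larger than that of partner B, 5.7 kcal/mol. What comes back once they interact? The 14.0 kcal/mol of electronic energy to distort partner A, the 5.7 kcal/mol of electronic energy to distort partner B and the electronic interaction energy of -11.9 kcal/mol between them add up to the barrier of 7.8 kcal/mol in electronic energy above the separated molecules at B3LYP-D3(BJ)/def2-SVP in the gas phase. One question remains open, the height of the climb from the complex of the two partners. The calculation arrives at a barrier in electronic energy above the complex of the two partners at ωB97M-V/def2-TZVP//B3LYP-D3(BJ)/def2-SVP in the gas phase that comes to 15.9 kcal/mol. The blind forecast of 9.0 kcal/mol for the barrier in electronic energy above the complex of the two partners at ωB97M-V/def2-TZVP//B3LYP-D3(BJ)/def2-SVP in the gas phase came out 6.9 kcal/mol too low.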